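`OC[C:6](/[CH:5]=[CH:7]\[CH:4]=[CH2:9])=[O:3]`

Question: which bonds are new and which are gone across this step, and what sits at its reacting atoms? C6 carries a hydroxymethyl group and a double bond to O3, and C9 is the bare methylene end of the chain: `OC[C:6](/[CH:5]=[CH:7]\[CH:4]=[CH2:9])=[O:3]>>OC[C:6]1=[CH:5][CH:7]=[CH:4][CH2:9][O:3]1`. As drawn, from left to right, this step is a 6 pi electrocyclic ring closure. On the left stands an open-chain ketone, `[CH2:9]=[CH:4]/[CH:7]=[CH:5]\[C:6](=[O:3])CO`: its carbonyl carbon C6 is attached to a chain of four carbons, with C5-C7 drawn as a cis double bond and C9-C4 as a terminal double bond. On the right stands `OC[C:6]1=[CH:5][CH:7]=[CH:4][CH2:9][O:3]1`, a six-membered ring with one oxygen atom and a hydroxymethyl group on a ring carbon. The new bond is C9-O3, joining the methylene end to the carbonyl oxygen, and it closes the ring. C6-O3, C9-C4 and C7-C5 each drop to a single bond. C5-C6 rises to a double bond, and C4-C7 rises to a double bond. O3 carries no formal charge on either side.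

Geometries, harmonic frequencies and energies are all computed at B3LYP-D3(BJ)/def2-SVP in the gas phase; the class is one in which one molecule becomes another; each reaction energy is the difference between the reactant and the product, each at its lowest located minimum: what the product side has, less what the reactant side has; 298.15 K, every species an ideal gas at 1 atm. This step's reaction energy: 3.4 kcal/mol in electronic energy, 6.5 kcal/mol in free energy; the correction is +3.1 kcal/mol. The number of molecules stays the same, so translation and nearly all rotation carry over: the entropy term alone comes to +2.0 kcal/mol; zero-point energy and thermal enthalpy make up the other +1.1 kcal/mol of the correction. Over 14,077 computed steps of every class in which one molecule becomes another (up to 26 non-hydrogen atoms), the middle one of the corrections is 0.0 kcal/mol; four in five stay between -1.7 kcal/mol and +2.8 kcal/mol; a step of an unknown class can go by its electronic reaction energy alone, give or take 2.8 kcal/mol. Among 178 counted steps of this class the median correction is +3.2 kcal/mol; +2.7 kcal/mol to +3.6 kcal/mol holds four in five; this step's own correction lies inside that range. The reaction energy in free energy of a further step of this class is estimated by its electronic reaction energy plus 3.2 kcal/mol, the margin being 0.5 kcal/mol, that range's farthest reach from its median; the margins told here describe the correction's spread, not the reaction energy's accuracy. This step by the coarser rule: 3.4 kcal/mol unchanged, against 6.5 kcal/mol from the calculation, a gap of 3.1 kcal/mol, outside that rule's margin of 2.8 kcal/mol. The class's rule on this step: 3.4 kcal/mol plus 3.2 kcal/mol gives 6.6 kcal/mol, 0.1 kcal/mol from the computed 6.5 kcal/mol, inside the class's margin of 0.5 kcal/mol; here the class's rule comes nearer.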